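Which bonds have to be made and which have to be broken in `FC(F)(F)[C:6]#[N+:2][S-:7].C1C[C:9](=[O:1])C1>>FC(F)(F)[C:6]1=[N:2][S:7][C:9]2(CCC2)[O:1]1`?

As drawn, from left to right, this step is a 1,3-dipolar cycloaddition of a nitrile sulfide to a carbonyl group.

Let us take the bonds one at a time. Two bonds form: C6-O1 and S7-C9. No drawn bond is cut apart. C6-N2 is drawn triple on the left and drops to a double bond. O1-C9 is drawn double on the left and drops to a single bond.

Now look at the molecules that carry these bonds. The left partner is a nitrile sulfide, a chain of C6, N2 and S7, with the trifluoromethyl group on C6, a formal positive charge on N2 and a formal negative charge on S7. The right partner is cyclobutanone, a ketone with a four-membered carbon ring. Its carbonyl carbon is C9, which carries O1 and two ring methylene groups. As drawn, C6 pairs with the oxygen end of the carbonyl group and S7 with its carbon end. C6 starts with two neighbours and ends with three, while C9 starts with three and ends with four.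

The product is a spiro compound with no formal charges, in which a five-membered ring and a four-membered ring share one carbon atom. The new ring runs through C6, N2, S7, C9 and O1, and C9 is the shared atom.

Both levels are run on one set of geometries, from B3LYP-D3(BJ)/def2-SVP; reaction energies are differences between the separate, relaxed molecules of the two sides; the comparison is of electronic energies in the gas phase. The reaction energy of this step is -36.2 kcal/mol at B3LYP-D3(BJ)/def2-SVP, -33.5 kcal/mol at B3LYP-D3(BJ)/def2-TZVP; the shift is +2.7 kcal/mol. For this class (63 counted steps), the median shift is +2.9 kcal/mol, with eight of ten between +2.2 kcal/mol and +3.5 kcal/mol; this step, one of those counted, lies inside that span. As to a further step of the class, the estimate of the reaction energy at B3LYP-D3(BJ)/def2-TZVP is the value at B3LYP-D3(BJ)/def2-SVP plus 2.9 kcal/mol, give or take 0.7 kcal/mol, that span's farthest reach from its median; that margin is on the change of level alone. Applied to this step, the rule turns -36.2 kcal/mol into -33.3 kcal/mol (plus 2.9 kcal/mol); the value computed at B3LYP-D3(BJ)/def2-TZVP is -33.5 kcal/mol; the two values lie 0.2 kcal/mol apart, inside the margin. With the geometries unchanged, a better level, ωB97M-V/def2-TZVP, gives this step a reaction energy of -45.4 kcal/mol.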